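In `O=[C:3]=[C:9](Cl)Cl.COC[C:6]#[C:4]C>>COC[C:6]1=[C:4](C)[C:3](=O)[C:9]1(Cl)Cl`, C3 bears the oxygen atom and is doubly bonded to C9, and C9 bears two chlorine atoms. Across the triple bond C4-C6, C4 bears a methyl group and C6 a methoxymethyl group, whose ether oxygen stands one carbon away from C6. As drawn, from left to right, this step is a [2+2] cycloaddition of a ketene with an alkyne to a cyclobutenone. Partner A is `O=[C:3]=[C:9](Cl)Cl`, which bears C3 and C9, and partner B is `C[C:4]#[C:6]COC`, which bears C4 and C6. The new bond C3-C4 joins the carbon bearing oxygen to the carbon bearing the methyl group, and the new bond C9-C6 joins the carbon bearing chlorine to the carbon bearing the methoxymethyl group. In the same step, C9-C3 drops to a single bond, and C4-C6 appears in the product as a double bond. The product holds a four-membered ring. The drawing leaves several questions open. Do the two new bonds grow in step? Which partner gives electrons? What does it cost to bend each partner into shape? The charges are IAO charges and the bond orders are of Wiberg's kind, in the IAO basis, at B3LYP-D3(BJ)/def2-SVP. The saddle point has C9-C6 at 2.81 Å and C3-C4 at 1.76 Å at the transition state. At the transition state, C3-C4 is further along than C9-C6. In terms of bonding, C3-C4 stands at 51% of its change in bond order at the transition state, and C9-C6 stands at 10% of its change in bond order. The two old bonds stand at a bond order of 1.46 for C9-C3 and a bond order of 2.25 for C4-C6. Where does this point lie on the path? The two forming bonds have made 30% of their change in bond order on average, and the transition state is early. Now the flow of electrons. The gap from the HOMO of partner A to the LUMO of partner B at B3LYP-D3(BJ)/def2-SVP, 7.3 eV, is larger than the gap from the HOMO of partner B to the LUMO of partner A at B3LYP-D3(BJ)/def2-SVP, 4.4 eV. At the atoms, C3 bears a charge of 0.42 e on C3 at the reactant end of the path and a charge of 0.30 e on C3 at the transition state, and C6 bears a charge of -0.09 e on C6 at the reactant end of the path and a charge of 0.07 e on C6 at the transition state. How high is the barrier? The level is ωB97X-D/def2-SVP//B3LYP-D3(BJ)/def2-SVP in the gas phase, the energies are given in electronic energy with zero-point energy and a barrier is counted from the separated molecules, unless something else is named. The step has a barrier of 9.8 kcal/mol in electronic energy with zero-point energy above the separated molecules at ωB97X-D/def2-SVP//B3LYP-D3(BJ)/def2-SVP in the gas phase. For the price of bending, the electronic distortion energy of partner A at B3LYP-D3(BJ)/def2-SVP in the gas phase, 26.5 kcal/mol, is larger than that of partner B, 7.0 kcal/mol. Against this stands an electronic interaction energy of -28.2 kcal/mol between the two distorted partners at the transition state at B3LYP-D3(BJ)/def2-SVP in the gas phase. The step ends with a reaction energy that comes to -63.1 kcal/mol in electronic energy with zero-point energy between the separate, relaxed molecules of the two sides at ωB97X-D/def2-SVP//B3LYP-D3(BJ)/def2-SVP in the gas phase. With the geometries unchanged, a better level, ωB97M-V/def2-TZVP, gives this step a reaction energy of -56.0 kcal/mol with zero-point energy.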